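The forecaster could see the two drawn molecules, the list of bonds that change, and the method that was to be applied; no energy, no length and no geometry from the calculation was in view. The whole step reads `O=[N+]([O-])/[CH:5]=[CH:7]/[CH:3]=[CH2:6].O=C[CH:2]=[CH2:9]>>O=C[C@@H:2]1[C@H:5]([N+](=O)[O-])[CH:7]=[CH:3][CH2:6][CH2:9]1`. Partner A is `[CH2:6]=[CH:3]/[CH:7]=[CH:5]/[N+](=O)[O-]`, which bears C3, C5, C6 and C7, and partner B is `[CH2:9]=[CH:2]C=O`, which bears C2 and C9. On the drawing, the nitro group sits on C5 and the aldehyde group on C2, while C6 and C9 are plain methylene ends. C6-C9 forms and C5-C2 forms, so a six-membered ring closes, and the product keeps one double bond in the ring, between C3 and C7.

The forecaster reasoned that both molecules carry a group that pulls electrons away. It thought that neither would therefore feed electrons readily to the other, and it expected the barrier to be set up by this mismatch compared with an unsubstituted four-carbon partner. For the lengths, the forecaster mistook C6, which the nitro group makes the electrophilic end, for the end of its molecule that still has electrons to offer, and it judged C9 to be the carbon that takes them up readily. That pair should then be close at the saddle point. On the same reasoning, the forecaster pictured C5 and C2 as substituted and depleted carbons, and it expected them to stay apart for longer. With one contact tight and the other open, the transition state should in the forecaster's view sit in the middle of the path.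

Now to the optimised saddle point, an endo arrangement in which the aldehyde carbonyl group is s-cis to the reacting double bond beside it and the reacting atoms form a ring of six atoms, with a single imaginary frequency of 396i cm-1. The unsubstituted ends come first, with C6-C9 measuring 2.07 Å at the transition state. For this contact, the forecast of 2.12 Å for C6-C9 is 0.05 Å longer than the calculated value and counts as a hit. Between the two substituted carbons the geometry has C5-C2 measuring 2.52 Å. The forecast of 2.55 Å for C5-C2 is 0.03 Å longer than the calculated value and counts as a hit.

The height of the climb needs a convention: unless something else is named, an energy here is an electronic energy at M06-2X/def2-TZVP on geometries from B3LYP-D3(BJ)/def2-SVP in the gas phase, and a barrier is counted from the separated molecules. Splitting the barrier into its parts, the 18.1 kcal/mol of electronic energy to distort partner A, the 9.9 kcal/mol of electronic energy to distort partner B and the electronic interaction energy of -19.4 kcal/mol between them add up to the barrier of 8.6 kcal/mol in electronic energy above the separated molecules at B3LYP-D3(BJ)/def2-SVP in the gas phase. For the climb itself the calculation arrives at a 14.7 kcal/mol barrier in electronic energy above the separated molecules at M06-2X/def2-TZVP//B3LYP-D3(BJ)/def2-SVP in the gas phase. On the energy, then, the blind forecast of 21.5 kcal/mol for the barrier in electronic energy above the separated molecules at M06-2X/def2-TZVP//B3LYP-D3(BJ)/def2-SVP in the gas phase lies 6.8 kcal/mol over the calculated value. The ring closure ends with a reaction energy of -43.3 kcal/mol in electronic energy between the separate, relaxed molecules of the two sides at M06-2X/def2-TZVP//B3LYP-D3(BJ)/def2-SVP in the gas phase.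

What remains is where on the path the saddle point lies. A word on the yardstick: bond orders are Wiberg bond orders in the IAO basis and charges are IAO charges, at B3LYP-D3(BJ)/def2-SVP. Bond by bond, C6-C9 stands at 44% of its change in bond order at the transition state, and C5-C2 stands at 20% of its change in bond order. On average the two forming bonds stand at 32% of their change in bond order. Regarding the position of the saddle point, the blind forecast that the transition state would be central does not hold: the transition state is early.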